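`C/[C:8](=[C:7](/N)[C:2](=[O:1])[C:6]#N)[NH2:3]`

A: Take the ring of four atoms in which the bonds change at the saddle point: C6, C2, C7 and C8. The starting structure is `C/[C:8](=[C:7](/N)[C:2](=[O:1])[C:6]#N)[NH2:3]`. C2 is the carbonyl carbon, it carries O1 and the cyano carbon C6, and it is joined to C7. C7 is doubly bonded to C8, and C8 bears a methyl group and the amino nitrogen N3.

B: And the product?

A: `C[C:8]([C:6]#N)([C:7](N)=[C:2]=[O:1])[NH2:3]`. The cyano group has changed places. C2-C6 breaks and C8-C6 forms, in the same step. C8 ends with four single bonds, to the methyl group, N3, C6 and C7.

B: Then C7-C8 drops to a single bond. What becomes of C2?

A: C2 keeps only two neighbours, C7 and O1. C2-C7 rises to a double bond, so C2 is drawn with a double bond on each side.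

B: A cyano carbon that passes from C2 to C8 across C7. How high is the saddle point for that, and how is the energy counted?

A: A convention comes ahead of any figure: what follows is electronic energy at B3LYP-D3(BJ)/def2-SVP in the gas phase wherever nothing else is named, with each barrier counted from the minimum at the reactant end of the path. The geometries of the saddle point and of the two minima were optimised there, and the calculation gives a barrier in electronic energy above the minimum at the reactant end of the path at B3LYP-D3(BJ)/def2-SVP in the gas phase that comes to 56.9 kcal/mol.

B: Where does the product minimum lie?

A: The calculation gives a 25.5 kcal/mol reaction energy in electronic energy between the minima at the two ends of the path at B3LYP-D3(BJ)/def2-SVP in the gas phase.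

B: Now keep those structures and change the level. What happens when the dispersion term is left out of the energy?

A: For the climb the calculation gives a barrier in electronic energy above the minimum at the reactant end of the path at B3LYP/def2-SVP//B3LYP-D3(BJ)/def2-SVP in the gas phase that comes to 56.9 kcal/mol. Set against the starting level, going from B3LYP-D3(BJ)/def2-SVP to B3LYP/def2-SVP//B3LYP-D3(BJ)/def2-SVP, in electronic energy in the gas phase, moves the barrier, counted from the minimum at the reactant end of the path, by 0.0 kcal/mol, which counts as about the same.

B: And between the two minima?

A: There the calculation gives a 25.7 kcal/mol reaction energy in electronic energy between the minima at the two ends of the path at B3LYP/def2-SVP//B3LYP-D3(BJ)/def2-SVP in the gas phase.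

B: The third level changes both the functional and the basis set. What does the reaction energy come to there?

A: The calculation gives a 19.7 kcal/mol reaction energy in electronic energy between the minima at the two ends of the path at ωB97M-V/def2-TZVP//B3LYP-D3(BJ)/def2-SVP in the gas phase.

B: And the climb to the saddle point?

A: The calculation gives a barrier in electronic energy above the minimum at the reactant end of the path at ωB97M-V/def2-TZVP//B3LYP-D3(BJ)/def2-SVP in the gas phase that comes to 55.9 kcal/mol.

B: How does that stand against the level of the geometry?

A: As the calculation has it, going from B3LYP-D3(BJ)/def2-SVP to ωB97M-V/def2-TZVP//B3LYP-D3(BJ)/def2-SVP, in electronic energy in the gas phase, moves the barrier, counted from the minimum at the reactant end of the path, by 1.0 kcal/mol, which counts as about the same.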